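Drawn as `[NH:3]=[CH2:7].C=C(C)[CH:5]([OH:1])[C:9](=C)C>>C=C(C)[CH:5]=[O:1].C=[C:9](C)[CH2:7][NH2:3]`, the step has its alcohol carbon C5 bearing the hydroxyl oxygen O1, one hydrogen, an isopropenyl group and C9, which is the substituted alkene carbon of another isopropenyl group and carries a methyl group and a methylene end. What is called its class here: steps of two public data sets, computed anew, whose bonds form, break and change in order between the same elements and in the same pattern as this one's.

The imine is methanimine: N3 bears one hydrogen, C7 bears two, and neither atom carries a carbon substituent. The alcohol is a secondary one, with the hydroxyl hydrogen H1 on O1. Its two isopropenyl groups are identical as drawn, and the labels alone tell them apart. Four of the reacting atoms belong to the alcohol, namely O1, H1, C5 and C9, and two belong to the imine, namely N3 and C7.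

Among these atoms two bonds form and two break. C7-C9 forms, joining the imine carbon to the alkene carbon of the alcohol, and N3-H1 forms, placing the hydroxyl hydrogen on nitrogen. C9-C5 breaks, which divides the carbon skeleton of the alcohol, and H1-O1 breaks. C5-O1 rises to a double bond, and C7-N3 drops to a single bond. At the transition state the reacting atoms form a ring of six atoms, running O1, H1, N3, C7, C9, C5.

The products are an aldehyde and a primary amine. C5 now bears O1 as its carbonyl oxygen, and C9 now bears C7, whose neighbour N3 carries two hydrogens. The alkene at C9 is drawn alike in the alcohol and in the amine.

Both barriers are electronic energies in the gas phase, counted from the separated molecules, on geometries from B3LYP-D3(BJ)/def2-SVP. The barrier of this step: 43.0 kcal/mol at B3LYP/def2-SVP; 35.7 kcal/mol at B3LYP-D3(BJ)/def2-SVP; the move, -7.3 kcal/mol. Of its class 130 steps are computed alike: for them that move has a median of -6.7 kcal/mol, and eight of ten lie between -8.1 kcal/mol and -5.5 kcal/mol: this step lies inside that span. A next step of this class computed alike: its barrier at B3LYP/def2-SVP plus the class's median, give or take 1.4 kcal/mol, is what to expect at B3LYP-D3(BJ)/def2-SVP: it held in eight of ten or more of these steps. For this step too the sum came within the allowance: 36.3 kcal/mol, 0.6 kcal/mol from its barrier at B3LYP-D3(BJ)/def2-SVP; taken as it is, the barrier at B3LYP/def2-SVP misses that at B3LYP-D3(BJ)/def2-SVP by 7.3 kcal/mol; this step is one of the 130 steps counted.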